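`C[C@@H:5]1[C:9](=[O:6])[CH2:4][CH:8]=[C:7]1c1ccccc1`

The reactant is a ketone with a five-membered ring. A methyl group sits on C5 and a phenyl group on C7. The carbonyl carbon C9, which carries O6, is bonded to C5 and to the methylene carbon C4, and C7 and C8 share the ring double bond. The reaction as drawn is `C[C@@H:5]1[C:9](=[O:6])[CH2:4][CH:8]=[C:7]1c1ccccc1>>C/[CH:5]=[C:7](/c1ccccc1)[CH:8]=[CH2:4].[C-:9]#[O+:6]`.

As drawn, from left to right, this step is a cheletropic loss of carbon monoxide from a cyclic ketone to a diene.

What has to change? C5-C9 and C4-C9 break. C5-C7 and C8-C4 rise to double bonds, and C7-C8 drops to a single bond. C9 leaves with O6 as carbon monoxide, and the four remaining ring carbons end as the diene.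

How high should the barrier be? The forecaster reasoned that the loss of two carbon-carbon bonds would be repaid mainly by the forming diene and by a carbon-oxygen triple bond that appears only in the product. It expected the methyl and phenyl groups to stabilise the developing diene and to bring the barrier somewhat below that of the unsubstituted parent.

What does the calculation say? Energies are given in electronic energy at ωB97M-V/def2-TZVP//B3LYP-D3(BJ)/def2-SVP in the gas phase, unless something else is named, and a barrier is counted from the reactant at its lowest located minimum. The step faces a barrier in electronic energy above the reactant at its lowest located minimum at ωB97M-V/def2-TZVP//B3LYP-D3(BJ)/def2-SVP in the gas phase that comes to 60.2 kcal/mol. The blind forecast of 46.0 kcal/mol for the barrier in electronic energy above the reactant at its lowest located minimum at ωB97M-V/def2-TZVP//B3LYP-D3(BJ)/def2-SVP in the gas phase came out 14.2 kcal/mol too low.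

What happens to that number when the molecule is allowed to vibrate? Zero-point energy is the energy of vibration that a molecule retains in its lowest vibrational state. With this term the step shows a barrier in electronic energy with zero-point energy above the reactant at its lowest located minimum at ωB97M-V/def2-TZVP//B3LYP-D3(BJ)/def2-SVP in the gas phase that comes to 57.4 kcal/mol.

Thermal terms come next. The step then has a barrier in enthalpy above the reactant at its lowest located minimum at ωB97M-V/def2-TZVP//B3LYP-D3(BJ)/def2-SVP in the gas phase that comes to 58.0 kcal/mol. Next comes a barrier in free energy (harmonic, 1 atm) above the reactant at its lowest located minimum at ωB97M-V/def2-TZVP//B3LYP-D3(BJ)/def2-SVP in the gas phase that comes to 56.5 kcal/mol.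

Two choices remain, the treatment of the low modes and the standard state. The first brings a barrier in free energy (low modes after Grimme, 1 atm) above the reactant at its lowest located minimum at ωB97M-V/def2-TZVP//B3LYP-D3(BJ)/def2-SVP in the gas phase that comes to 56.7 kcal/mol. The second, applied to the harmonic treatment, brings a barrier in free energy (harmonic, 1 M) above the reactant at its lowest located minimum at ωB97M-V/def2-TZVP//B3LYP-D3(BJ)/def2-SVP in the gas phase that comes to 56.5 kcal/mol. Both choices applied at once bring a barrier in free energy (low modes after Grimme, 1 M) above the reactant at its lowest located minimum at ωB97M-V/def2-TZVP//B3LYP-D3(BJ)/def2-SVP in the gas phase that comes to 56.7 kcal/mol.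

Where does the step lead? The forecaster judged that the conjugation of the phenyl and methyl groups in the diene would pull the balance toward neutral. It reasoned that the loss of two carbon-carbon bonds would still keep the product side above the reactant side.

The path ends at a 27.0 kcal/mol reaction energy in electronic energy between the minima at the two ends of the path at ωB97M-V/def2-TZVP//B3LYP-D3(BJ)/def2-SVP in the gas phase. Beside it stands a 26.9 kcal/mol reaction energy in electronic energy between the separate, relaxed molecules of the two sides at ωB97M-V/def2-TZVP//B3LYP-D3(BJ)/def2-SVP in the gas phase. The geometry method itself gives a 31.3 kcal/mol reaction energy in electronic energy between the minima at the two ends of the path at B3LYP-D3(BJ)/def2-SVP in the gas phase. The blind forecast of 8.0 kcal/mol for the reaction energy in electronic energy between the separate, relaxed molecules of the two sides at ωB97M-V/def2-TZVP//B3LYP-D3(BJ)/def2-SVP in the gas phase came out 18.9 kcal/mol too low.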